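The forecaster thought of an acyl group travelling from carbon to oxygen. I start from the same drawing, `CC(=O)C(O)C(N)=O`, and follow the labels in `C[C:1](=O)[CH:9](O)[C:8](N)=[O:7]>>C[C:1](=O)[O:7]/[C:8](N)=[CH:9]/O`. C1 is the acetyl carbon. It is bonded to C9, which carries a hydroxyl group. C9 is bonded to C8, the amide carbon, and C8 holds O7 by a double bond. In the product `C[C:1](=O)[O:7]/[C:8](N)=[CH:9]/O` the acetyl carbon sits on O7. I commit to the bookkeeping. C1-O7 forms. C9-C1 breaks. C9-C8 rises to a double bond. C8-O7 drops to a single bond. The reacting atoms C1, C9, C8 and O7 close a ring of four atoms at the saddle point.

Now the expectations. The forecaster reasoned that a four-membered cyclic array would be demanding for a migrating acyl carbon. It thought the orbital alignment would be poor. It reasoned that the amide oxygen should be only a weak nucleophile toward the acyl carbon. The forecaster argued that the hydroxyl group and the amino group could help somewhat, but it thought that they could not take away the cost of the small ring. A high barrier was therefore expected. For the geometry, the forecaster pictured both partial bonds as long. It expected C1-O7 to be stretched beyond an ester carbon-oxygen bond. It expected C9-C1 to be elongated but not yet severed. The forecaster judged the two partial bonds to be comparably developed, so it guessed a central position for the transition state.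

I move to the calculation, geometry ahead of energy. For reference, the calculation gives a C9-C1 distance of 1.54 Å at the reactant end of the path and a C1-O7 distance of 1.35 Å at the product end of the path. The saddle point shows 1.69 Å for C1-O7 and 2.16 Å for C9-C1 at the transition state. It carries a single imaginary frequency of 517i cm-1. On the course of the path, the path runs in one stage.

How far have the bonds changed? A convention is needed here: charges are IAO charges and bond orders are Wiberg bond orders in the IAO basis, at B3LYP-D3(BJ)/def2-SVP. The calculation gives a C1-O7 bond order of 0.54 at the transition state and a C9-C1 bond order of 0.34. The two ring bonds that stay show a C9-C8 bond order of 1.23 and a C8-O7 bond order of 1.23. As an average, the two forming and breaking bonds have made 58% of their change in bond order on average. The migrating carbon carries 0.38 e on C1 at the reactant end of the path and 0.46 e on C1 at the transition state. The carbon it leaves carries 0.00 e on C9 at the reactant end of the path and -0.15 e on C9 at the transition state.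

Now the height. Another convention: energies are given in electronic energy at ωB97M-V/def2-TZVP//B3LYP-D3(BJ)/def2-SVP in the gas phase, unless something else is named, and a barrier is counted from the minimum at the reactant end of the path. The calculation gives a barrier of 60.8 kcal/mol in electronic energy above the minimum at the reactant end of the path at ωB97M-V/def2-TZVP//B3LYP-D3(BJ)/def2-SVP in the gas phase. I check the other functionals: on this one geometry the barrier in electronic energy above the minimum at the reactant end of the path in the gas phase comes to 60.4 kcal/mol at B3LYP-D3(BJ)/def2-SVP, 60.8 kcal/mol at M06-2X/def2-TZVP and 60.8 kcal/mol at ωB97M-V/def2-TZVP. Across the step the calculation gives a reaction energy of 24.4 kcal/mol in electronic energy between the minima at the two ends of the path at ωB97M-V/def2-TZVP//B3LYP-D3(BJ)/def2-SVP in the gas phase.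

I go through the guesses one at a time. On the height: the blind forecast of 48.0 kcal/mol for the barrier in electronic energy above the minimum at the reactant end of the path at ωB97M-V/def2-TZVP//B3LYP-D3(BJ)/def2-SVP in the gas phase came out 12.8 kcal/mol too low. On the new bond: the blind forecast of 1.85 Å for C1-O7 at the transition state came out 0.16 Å too long. On the bond that is given up: the forecast of 2.05 Å for C9-C1 came out 0.11 Å too short, which counts as a hit. On the place of the saddle point along the path: the blind forecast that the transition state would be central holds: this is a central transition state.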